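The forecaster's first thought on seeing `c1(c(O)ccc2c1[n:8]ccc2)-c1cccc2ccccc21.C[CH2:1][Br:4]>>Oc1ccc2c(c1-c1c3c(ccc1)cccc3)[n+:8]([CH2:1]C)ccc2.[Br-:4]` was of charge: two neutral partners would become a cation and an anion. As drawn, the step is a substitution of halide by a pyridine-type ring nitrogen.

Let us read the drawings together at the board. In the substrate, N8 is a ring nitrogen bonded to a ring-junction carbon. The neighbouring carbon carries the naphthyl group, and the carbon beside that one carries the hydroxy group. In the bromoethane, C1 is the methylene carbon, bonded to Br4 and to a methyl group. We have two bonds to watch: N8-C1 forms and C1-Br4 breaks.

Now we go back to the forecaster's reasoning. The forecaster reasoned that the lone pair on N8 would attack C1 from the side opposite Br4. It thought that only the attraction within the pair would steady the growing charges. It concluded that the transition state should be late and that the barrier should bear that cost. The methyl group on C1 should hinder the approach from behind and add to the barrier. The forecaster judged the naphthyl group to be more important. It pictured that ring flanking the lone pair, where it should resist the incoming ethyl group. The forecaster assumed that the hydroxy group would lie too far from the reaction centre to count for much.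

On the two bonds, the forecaster expected a late transition state to stretch C1-Br4 strongly. It reasoned that the same hindrance should keep N8 slightly farther out than usual.

Let us turn to the calculation. The source of both geometries and energies is OrbMol v2 (a neural network potential). Counting starts at the complex of the two partners, with gas-phase electronic energy, save where noted.

How high is the climb? The calculation arrives at a barrier that comes to 35.4 kcal/mol. The blind guess of 31.0 kcal/mol for the barrier lies 4.4 kcal/mol under the calculated value. A single starting conformer underlies the barrier.

Next we ask how far each bond has changed. GFN2-xTB gave charges and Wiberg bond orders. At the saddle point we find N8-C1 with a bond order of 0.44 in the transition state and C1-Br4 with a bond order of 0.42.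

Now the distances, and we take the breaking bond first. In the reactant we have C1-Br4 of length 1.96 Å at the reactant end. The saddle point has C1-Br4 at 2.62 Å at the transition state. The guess of 2.55 Å for C1-Br4 is 0.07 Å shorter than the calculated value.

That leaves N8-C1, the bond that forms. The product shows N8-C1 at 1.50 Å at the path's product end. In the optimised saddle point we see N8-C1 at 1.93 Å at the transition state. The forecast of 2.00 Å for N8-C1 is 0.07 Å longer than the calculated value. The potential aims to copy ωB97M-V/def2-TZVPD.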